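`Fc1cc(F)cc(/[CH:8]=[CH:4]/[CH2:9][O:7][C:1](C(Cl)(Cl)Cl)=[NH:3])c1`

On the board, C8 carries a phenyl ring with two fluorine atoms, and C1 carries a trichloromethyl group. C1 also holds both heteroatoms, N3 by a double bond and O7 by a single bond. O7 leads to the methylene carbon C9, C9 is joined to C4, and C4 is double-bonded to C8. We write the step out in full: `Fc1cc(F)cc(/[CH:8]=[CH:4]/[CH2:9][O:7][C:1](C(Cl)(Cl)Cl)=[NH:3])c1>>Fc1cc(F)cc([C@@H:8]([NH:3][C:1](C(Cl)(Cl)Cl)=[O:7])[CH:4]=[CH2:9])c1`. The step drawn here, read from left to right, is a [3,3]-sigmatropic rearrangement of an allylic imidate to an amide (the Overman type). Reading across, N3-C8 forms and O7-C9 breaks. C1-O7 rises to a double bond, and C9-C4 rises to a double bond. N3-C1 drops to a single bond, and C4-C8 drops to a single bond. For all that comes, the bond orders are of Wiberg's kind, in the IAO basis.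

What would one expect from these structures alone? The forecaster reasoned that a pericyclic shift would pass through a single cyclic transition state with no intermediate, and it concluded that the path would run in one stage. The forecaster expected O7-C9 to change before N3-C8. The forecaster thought the trichloromethyl group would make O7 a good leaving partner. It reasoned that the aryl ring would stabilise positive character at C8. The forecaster judged N3 a poor nucleophile, and it expected N3-C8 to trail O7-C9. The forecaster expected a substantially exothermic step because the carbon-oxygen double bond of the amide should be the stronger. It concluded that the transition state would be early. The forecaster judged that the barrier would be within reach of moderate heating.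

Now we walk along the path from the reactant end. Barriers are counted from the minimum at the reactant end of the path; unless something else is named they are given in electronic energy, in the gas phase, at B3LYP-D3(BJ)/def2-SVP. We keep our eyes on N3-C8 and O7-C9, and at 23% of the stretch of the path in which the bonds change the electronic energy at B3LYP-D3(BJ)/def2-SVP in the gas phase is 26.1 kcal/mol above the minimum at the reactant end of the path, with N3-C8 at 2.41 Å (bond order 0.11), O7-C9 at 1.81 Å (0.58). In the calculation the transition state holds N3, C1, O7, C9, C4 and C8 in a ring of six atoms, a chair.

Where does the transition state lie? The transition state lies at 42% of the stretch of the path in which the bonds change. The blind forecast that the transition state would be early does not hold: judged by how far the bond changes have come at the transition state, 46% on average (under 40% early, over 60% late), the transition state is central; the per cent of the stretch says where it lies on the way, which is another measure.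

How high is that saddle point? The calculation arrives at a barrier in electronic energy above the minimum at the reactant end of the path at ωB97M-V/def2-TZVP//B3LYP-D3(BJ)/def2-SVP in the gas phase that comes to 35.7 kcal/mol. Beside it stands a barrier in electronic energy above the minimum at the reactant end of the path at B3LYP-D3(BJ)/def2-SVP in the gas phase that comes to 29.6 kcal/mol. The blind forecast of 27.0 kcal/mol for the barrier in electronic energy above the minimum at the reactant end of the path at B3LYP-D3(BJ)/def2-SVP in the gas phase came out 2.6 kcal/mol too low.

Do O7-C9 and N3-C8 change together or one after the other? The blind forecast that O7-C9 would change before N3-C8 along the path holds: along the path N3-C8 lags behind O7-C9. In numbers, O7-C9 is half changed at 32% of the stretch of the path in which the bonds change, and N3-C8 is half changed at 60% of that stretch. And how many stages does the path have? The blind forecast that the path would run in one stage holds: along the path the bonds change in one stage.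

Back to the same two bonds, N3-C8 and O7-C9, where at 97% of the stretch of the path in which the bonds change the electronic energy at B3LYP-D3(BJ)/def2-SVP in the gas phase is 7.7 kcal/mol above the minimum at the reactant end of the path, with N3-C8 at 1.57 Å (bond order 0.88), O7-C9 at 2.51 Å (0.03). At 97% of that stretch the path is not yet at its end: the energy there lies 21.6 kcal/mol above the minimum at the product end of the path. The step as a whole has a -13.9 kcal/mol reaction energy in electronic energy between the minima at the two ends of the path at B3LYP-D3(BJ)/def2-SVP in the gas phase.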